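How high is the barrier of the step `CCC/[N:3]=[CH:1]/[C:7]1=[C:2]([CH3:9])CCC1>>CCC[NH:3]/[CH:1]=[C:7]1/CCC[C:2]1=[CH2:9]`, and what should I allow for on the next step of its kind?

H9-N3 has to be made and H9-C9 has to be broken. As drawn, from left to right, this step is a [1,5] sigmatropic shift of hydrogen from a methyl group, cis to the imine carbon and facing the lone pair of nitrogen, to the nitrogen of a 1-azadiene, giving a dienamine. Let us read the two structures. The reactant, `CCC/[N:3]=[CH:1]/[C:7]1=[C:2]([CH3:9])CCC1`, is a five-membered carbon ring with one double bond in the ring, C2-C7. C2 carries the methyl carbon C9, and H9 is one of the three hydrogens on C9. C7 carries C1, the imine carbon, which bears one hydrogen and is double-bonded to N3. N3 bears a propyl chain and has no hydrogen. In the product, `[CH2:9]=[C:2]1CCC/[C:7]1=[CH:1]/[NH:3]CCC`, N3 is an amine nitrogen bearing the former H9, C1 and the propyl chain. C9-C2 rises to a double bond, and C9 is now a terminal methylene carbon. C7-C1 rises to a double bond as well. C2-C7 drops to a single bond, and C1-N3 drops to a single bond. The ring now carries two neighbouring double bonds that point out of it, one at C2 and one at C7.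

Gas phase, electronic energies, barriers from the reactant at its lowest located minimum; the geometries come from B3LYP-D3(BJ)/def2-SVP. This step's barrier is 31.2 kcal/mol at B3LYP/def2-SVP and 30.4 kcal/mol at B3LYP-D3(BJ)/def2-SVP: it moves by -0.8 kcal/mol. The moves of 193 steps computed alike in its class have the median -0.7 kcal/mol; between -1.4 kcal/mol and -0.4 kcal/mol fall eight of ten moves: this step lies inside that span. For a next step of this class computed alike, add the class's median to its barrier at B3LYP/def2-SVP and allow 0.7 kcal/mol either way for the barrier at B3LYP-D3(BJ)/def2-SVP: in eight of ten cases or more a counted step stayed within the allowance. Before anything is added, this step's two barriers stand 0.8 kcal/mol apart; the sum comes to 30.5 kcal/mol with the median, 0.1 kcal/mol away: within the allowance. This step belongs to the 193 steps counted.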